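`[H]/[N:4]=[CH:1]/C=C.C[O:8][CH3:6]`

The bonds C6-N4, O8-C1 and C6-O8 are the ones to be made and broken in `[H]/[N:4]=[CH:1]/C=C.C[O:8][CH3:6]>>C=C[CH:1]([NH:4][CH3:6])[O:8]C`. The steps classed with this one are steps that start from two molecules, taken from a public data set and computed anew; they share one pattern of bonds with it: a carbon-nitrogen bond forms, a carbon-oxygen bond forms, a carbon-oxygen bond breaks and a carbon-nitrogen double bond becomes a single bond. For the class it counts which bonds change and which of them share an atom, nothing else in the molecules; no member has more than 10 non-hydrogen atoms.

One reactant, `[H]/[N:4]=[CH:1]/C=C`, is an imine with a hydrogen on N4 and, on C1, a hydrogen and a vinyl group. The other, `C[O:8][CH3:6]`, is dimethyl ether: O8 stands between two methyl groups, and C6 is the carbon of one of them, bearing three hydrogens. Of the labelled atoms, N4 and C1 belong to the imine, and C6 and O8 belong to the ether. Both reactants and the product are neutral and carry no formal charges. C6-O8 breaks, which parts the methyl group of C6 from the ether oxygen. C6-N4 forms, joining that methyl group to the imine nitrogen. O8-C1 forms, joining the oxygen, with its remaining methyl group, to the imine carbon. C1-N4 drops to a single bond. At the saddle point the reacting atoms C6, N4, C1 and O8 form a ring of four atoms. The product `C=C[CH:1]([NH:4][CH3:6])[O:8]C` has C6-N4 and O8-C1 as its new bonds: C1 now bears a hydrogen, a vinyl group, a methoxy group and N4, and N4 bears a hydrogen, a methyl group and C1.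

Both barriers count from the separated molecules, at B3LYP-D3(BJ)/def2-SVP, with geometries and harmonic frequencies of that level, as ideal gases at 298.15 K and 1 atm each; in this class two molecules meet at the saddle point. To the electronic barrier are added the changes in zero-point energy and thermal enthalpy and the entropy term, which is minus the temperature times the change in entropy. For this step the calculation gives 73.7 kcal/mol in electronic energy and 84.2 kcal/mol in free energy: its correction is +10.5 kcal/mol. Taken alone the entropy term amounts to +11.4 kcal/mol; joining two freely moving molecules into one unit at the saddle point trades translation and rotation for vibration. 65 of this class's steps give a median correction of +12.3 kcal/mol; their middle four fifths span +10.7 kcal/mol to +14.0 kcal/mol; the step told here lies under that range. For a further step of the class: its electronic barrier plus 12.3 kcal/mol, margin 1.7 kcal/mol: enough in at least four of five counted steps. 73.7 kcal/mol plus 12.3 kcal/mol makes 86.0 kcal/mol; computed: 84.2 kcal/mol; the gap, 1.8 kcal/mol, lies outside the margin.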